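What sits on and next to the reacting atoms of this step, drawn as `[H]/[C-:1]=[NH+:5]/[C:4](=O)CC(N)O>>[H]/[N:5]=[CH:1]/[C:4](=O)CC(N)O`? Sorted by what happens to the bonds, this step stands with steps that start from one molecule, from a public data set, recomputed alike, in which likewise a carbon-carbon bond forms and a carbon-nitrogen bond breaks. The sorting looks at the changing bonds and at which of them share an atom, at nothing beyond in the molecule; the members hold up to 10 non-hydrogen atoms.

C1 bears one hydrogen and the formal negative charge. A double bond joins it to N5, which bears one hydrogen and the formal positive charge. The two formal charges sit on neighbouring atoms and cancel, so the molecule as a whole is uncharged. N5 is also bonded to C4, a carbonyl carbon. The chain beyond C4 runs through a methylene group to a carbon bearing an amino group and a hydroxyl group.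

Which bonds change? C1 has no bond to C4 in the reactant, though both atoms are bonded to N5, so the two atoms that must bond stand one atom apart. C4-N5 breaks and C4-C1 forms. At the saddle point C1, N5 and C4 form a ring of three atoms.

What is new in the product, `[H]/[N:5]=[CH:1]/[C:4](=O)CC(N)O`? C4-C1 is the new bond. C1 now bears its hydrogen and the carbonyl carbon, N5 has no bond to C4, and neither atom has a formal charge. The product is an imine with its carbon attached to the carbonyl group.

Both barriers are electronic energies in the gas phase, counted from the minimum at the reactant end of the path, on geometries from B3LYP-D3(BJ)/def2-SVP.

27.4 kcal/mol at B3LYP/def2-SVP, 27.5 kcal/mol at B3LYP-D3(BJ)/def2-SVP: this step's barrier moves by +0.1 kcal/mol between the two. That move has a median of +0.3 kcal/mol in its class (155 steps computed alike) and runs from -0.3 kcal/mol to +0.8 kcal/mol in eight of ten: this step lies inside that span.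

A small median move, +0.3 kcal/mol: the allowance is what to mind; the barrier at B3LYP-D3(BJ)/def2-SVP of a next step computed alike is estimated by its barrier at B3LYP/def2-SVP with the class's median added, give or take 0.6 kcal/mol: the sum lay that near in eight of ten or more of the steps counted. If nothing is added, this step's barrier at B3LYP/def2-SVP is 0.1 kcal/mol off the one at B3LYP-D3(BJ)/def2-SVP; once the median is added the distance is 0.2 kcal/mol (the sum: 27.7 kcal/mol): within the allowance; on this step the median added makes the miss larger, not smaller. This step belongs to the 155 steps counted.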